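The bonds to be made and broken can be read from the atom labels of this reaction: `CS[C:7](=[S:2])[O:8][C:4]1(C(F)F)CCC[CH2:6]1>>CS[C:7]([SH:2])=[O:8].FC(F)[C:4]1=[CH:6]CCC1`. As drawn, from left to right, this step is a Chugaev elimination. H6-S2 has to be made, while H6-C6 and C4-O8 have to be broken. The left side is one molecule, `CS[C:7](=[S:2])[O:8][C:4]1(C(F)F)CCC[CH2:6]1`, built on a cyclopentane ring. C4, a ring carbon, carries O8 and a difluoromethyl group, whose carbon holds two fluorine atoms and one hydrogen. C4 has no hydrogen of its own. C6, its neighbour in the ring, is a methylene carbon holding H6 and one further hydrogen. O8 is bonded to C7, which is double-bonded to S2 and also carries a methylthio group. The right side holds two separate molecules. One is the cyclopentene `FC(F)[C:4]1=[CH:6]CCC1`, with the difluoromethyl group on C4 and one hydrogen on C6; C6-C4 rises to a double bond. The other is `CS[C:7](=[O:8])[SH:2]`, in which S2 is a thiol sulfur carrying the former H6. O8-C7 rises to a double bond and C7-S2 drops to a single bond. In the transition state, the reacting atoms H6, S2, C7, O8, C4 and C6 form a ring of six atoms. Electronic energies in the gas phase are used throughout; by reaction energy is meant the difference between the separate, relaxed molecules of the two sides; the two levels differ in how the energy is computed, not in the structures: the geometries are those of B3LYP-D3(BJ)/def2-SVP. From B3LYP/def2-SVP to B3LYP-D3(BJ)/def2-SVP this step's reaction energy goes from 2.7 kcal/mol to 11.5 kcal/mol, a shift of +8.8 kcal/mol. In this class, with 224 steps counted, the same change of level shifts the reaction energy by +7.8 kcal/mol in the median, by +5.5 kcal/mol to +10.0 kcal/mol in eight of ten; this step, not one of those counted, lies inside that span. For a further step in this class, the reaction energy at B3LYP-D3(BJ)/def2-SVP is estimated as the one at B3LYP/def2-SVP plus 7.8 kcal/mol, usually to within 2.3 kcal/mol, that span's farthest reach from its median; the margin is on the shift between the two levels alone, not on how accurate either level is. Worked on this step, 2.7 kcal/mol plus 7.8 kcal/mol makes 10.5 kcal/mol, against 11.5 kcal/mol at B3LYP-D3(BJ)/def2-SVP; the two values lie 1.0 kcal/mol apart, inside the margin; if the 7.8 kcal/mol is left out, the gap comes to 8.8 kcal/mol.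

How often such an estimate holds was counted on some computed cases of the class; for further cases it may hold less often.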